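Step notes, reading the drawing first: `O=C1Nc2ccc(Cl)cc2[C@@]1(C(F)(F)F)[OH:4].CC(C)[C:9](=O)[n+:1]1ccc(N2CCCC2)cc1.CC(C)C(=O)[O-:3]>>CC(C)[C:9](=O)[O:4][C@@]1(C(F)(F)F)C(=O)Nc2ccc(Cl)cc21.CC(C)C(=O)[OH:3].c1c[n:1]ccc1N1CCCC1`. O4 sits on a ring carbon of the substrate, and that carbon also bears the trifluoromethyl group, the ring carbonyl carbon and a carbon of the chlorinated benzene ring. H4 is the hydroxyl hydrogen on O4. C9 is the acyl carbon of the isobutyryl pyrrolidinopyridinium: it carries an isopropyl group and a doubly bonded oxygen, and it is joined to N1, the positively charged ring nitrogen. The pyrrolidine ring stands on the ring carbon opposite N1. O3 is the negatively charged oxygen of the isobutyrate.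

What happens here is an acyl transfer from an acyl pyridinium ion to an alcohol, with a carboxylate taking the proton.

What has to change: O4-C9 forms and H4-O3 forms, while C9-N1 breaks and O4-H4 breaks.

The forecaster was shown the structures, the changing bonds, the method and what was asked, and no number. The forecaster reasoned that the trifluoromethyl group and the ring carbonyl would make the hydroxyl group unusually acidic, so its proton should pass readily to the carboxylate. It expected the same groups to make O4 a poor nucleophile. The forecaster thought the fully substituted carbon at O4 and the branched isopropyl group on C9 would impede the approach. The pyrrolidine group should stabilize the cation, which should also make N1 a less eager leaving group. All of that should raise the barrier, whereas the general-base arrangement and the electrophilic cationic acyl group should lower it. The forecaster reasoned that attack on C9 would need an alkoxide-like oxygen, so H4 should have moved toward O3 in the transition structure. It expected the acid formed to be comparable in acidity to the fluorinated alcohol. H4 should then lie nearer O3 than O4, with O4-H4 stretched.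

In the calculation the reactant side has C9-N1 measuring 1.47 Å at the start of the path and O4-H4 at 1.03 Å at the path's start.

How far apart are the reacting atoms at the saddle point? The computed structure shows O4-C9 of length 1.71 Å and H4-O3 at 1.00 Å and C9-N1 at 1.62 Å and O4-H4 at 1.67 Å at the saddle point. The forecast of 1.08 Å for H4-O3 is 0.08 Å longer than the calculated value. The forecast of 1.40 Å for O4-H4 is 0.27 Å shorter than the calculated value.

Wiberg bond orders are those of GFN2-xTB. The bonds at C9 show an O4-C9 bond order of 0.52 in the transition structure and a C9-N1 bond order of 0.69. The bonds to H4 show an H4-O3 bond order of 0.76 and an O4-H4 bond order of 0.08. The bonds that form are computed with an O4-C9 length of 1.36 Å at the path's end and H4-O3 at 0.98 Å at the path's product end.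

Now the energies. Both geometries and energies were obtained with a neural network potential named OrbMol v2. The potential imitates ωB97M-V with def2-TZVPD. Each electronic energy holds a correction from a small network trained on related steps at the potential's target DFT level. Gas-phase electronic energy is meant, measured from the path's first minimum; at the reactant end the molecules form one complex.

How high is the step? The climb comes out as a barrier of 16.7 kcal/mol. The blind forecast of 14.0 kcal/mol for the barrier lies 2.7 kcal/mol under the calculated value. One conformer and arrangement of the partners was followed, and a lower one is not ruled out.

And where does the step finish? Its overall balance is an energy of reaction of -6.1 kcal/mol, between the two end minima, with the products together as one complex. The electronic energies include no zero-point energy, and a hydrogen moves in this step. The path ends with the pyridine off the carbon, and a shallow adduct in between cannot be ruled out at the reference level.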